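`c1ccc([N+:1](=[CH2:3])[O-:6])cc1.C[C:9]#[CH:5]`

The ring of reacting atoms at the saddle point has five members, C3, N1, O6, C9 and C5, in the reaction `c1ccc([N+:1](=[CH2:3])[O-:6])cc1.C[C:9]#[CH:5]>>C[C:9]1=[CH:5][CH2:3][N:1](c2ccccc2)[O:6]1`. As drawn, from left to right, this step is a 1,3-dipolar cycloaddition of a nitrone to an alkyne.

The nitrone `[CH2:3]=[N+:1]([O-:6])c1ccccc1` brings three of these atoms as a chain. C3 is a methylene end with two hydrogens, double-bonded to N1. N1 carries a formal positive charge and a phenyl group. O6 is singly bonded to N1, carries a formal negative charge and bears no substituent. The alkyne `[CH:5]#[C:9]C` brings the other two atoms, joined by a triple bond: C5 is the terminal carbon with one hydrogen, and C9 is the internal carbon with a methyl group. The phenyl group therefore stands on the central atom of the chain, next to both C3 and O6, and the methyl group stands on C9, next to C5.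

Reading the labels across the arrow, two bonds form. C3-C5 joins the methylene end to the hydrogen-bearing carbon of the alkyne, and O6-C9 joins the oxygen to the methyl-bearing carbon. C3-N1 drops to a single bond. C5-C9 is drawn as a triple bond in the alkyne and as a double bond in the product `C[C:9]1=[CH:5][CH2:3][N:1](c2ccccc2)[O:6]1`. N1-O6 is drawn as a single bond on both sides. Every pair of atoms bonded in the reactants stays bonded in the product, so the drawing shows no bond that breaks. The formal charges on N1 and O6 are gone from the product as drawn. The product holds a five-membered ring in which O6 and N1 are neighbours, C3 lies between N1 and C5, and C9 lies between C5 and O6. The methyl group remains on C9 and the phenyl group on N1, C5 keeps its hydrogen, and C3 keeps its two. Two molecules enter the step and one leaves it.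

A bond's progress is the share made of its change in Wiberg bond order from end to end of the path; the energies, electronic, in the gas phase, at B3LYP-D3(BJ)/def2-SVP, count from the complex of the two partners. The barrier comes to 12.1 kcal/mol, the reaction energy to -48.7 kcal/mol. The saddle point has C3-C5 at 2.19 Å (bond order 0.34) and O6-C9 at 2.25 Å (bond order 0.24). At the saddle point the two forming bonds have come 28% of their way on the mean; its class, 223 steps computed alike, has a median of 31%, with eight of ten from 28% to 33%: this step lies at the lower edge of that span, within a point of its end. Of these steps the half with a reaction energy of -43.3 kcal/mol or under has its saddle points at a median of 29%, the other half at 32%: in this class the bonds have come less far at the saddle points of the more downhill steps; this step is of the more downhill half. Three classes, computed alike and ordered by their median reaction energies, each with that median and, behind it, the median of how far the bonds have come at its saddle points: this step's own class, 223 steps: -43.3 kcal/mol, 31%; 43 steps of the kind a retro-Diels-Alder loss of an alkene from a bicyclooctadiene to an arene: -10.3 kcal/mol, 50%; 408 steps of the kind a cheletropic loss of sulfur dioxide from a 3-sulfolene to a diene: +1.1 kcal/mol, 54%. Within 3 points of the median of this step's class: there lie eight of ten or more of its steps, and so much a next step of the class has to allow for; less far the more downhill that next step is. At the more reliable ωB97M-V/def2-TZVP the median reaction energy for the cheletropic loss of sulfur dioxide from a 3-sulfolene to a diene would be about +14 kcal/mol in place of +1.1 kcal/mol.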